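`C[N:5]([CH2:8][CH:3]=[CH2:9])[C:2](c1cccc(Cl)c1)=[CH2:4]`

Notes to self, starting from the groups. N5 carries three carbon groups: a methyl group, the allyl chain through C8, and C2. In that chain C8 is the methylene on nitrogen, C3 is the inner carbon, and C9 is the terminal methylene, double-bonded to C3. C2 holds a chlorophenyl ring, chlorine meta to the point of attachment, and is double-bonded to the terminal methylene C4. So N5 stands between the two carbon-carbon double bonds, and the two methylene ends, C4 and C9, are the atoms that have to meet.

The step as drawn: `C[N:5]([CH2:8][CH:3]=[CH2:9])[C:2](c1cccc(Cl)c1)=[CH2:4]>>C/[N:5]=[C:2](/c1cccc(Cl)c1)[CH2:4][CH2:9][CH:3]=[CH2:8]`.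

Reading from left to right, C4-C9 forms and N5-C8 breaks. C2-N5 rises to a double bond and C8-C3 rises to a double bond. C4-C2 drops to a single bond and C3-C9 drops to a single bond. The methyl group stays on N5, and the chlorophenyl ring stays on C2.

As drawn, from left to right, this step is a Claisen-type [3,3]-sigmatropic rearrangement of an allyl vinyl or allyl aryl ether, sulfide or amine.

At the saddle point, C4, C2, N5, C8, C3 and C9 form a ring of six atoms, in a chair. That saddle point and the minima on both sides were optimised at B3LYP-D3(BJ)/def2-SVP, and every other level here is a single point on those geometries.

What is open: how high is the barrier at each level, how far do the numbers differ from one level to the next, and what reaction energy goes with each?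

Bookkeeping: the setting, unless another is named: electronic energy, B3LYP-D3(BJ)/def2-SVP, the gas phase, with a barrier measured from the reactant at its lowest located minimum.

The optimised saddle point gives a barrier of 32.9 kcal/mol at B3LYP-D3(BJ)/def2-SVP in the gas phase, in electronic energy, above the reactant at its lowest located minimum. For the product side, the calculation finds a -6.1 kcal/mol reaction energy at B3LYP-D3(BJ)/def2-SVP in the gas phase, in electronic energy, between the reactant and the product, each at its lowest located minimum.

Next comes the level nearest by name, B3LYP/6-31G(d). This single point yields a barrier of 33.6 kcal/mol at B3LYP/6-31G(d)//B3LYP-D3(BJ)/def2-SVP in the gas phase, in electronic energy, above the reactant at its lowest located minimum. The product side comes out as a -8.2 kcal/mol reaction energy at B3LYP/6-31G(d)//B3LYP-D3(BJ)/def2-SVP in the gas phase, in electronic energy, between the reactant and the product, each at its lowest located minimum. Set against B3LYP-D3(BJ)/def2-SVP, B3LYP/6-31G(d)//B3LYP-D3(BJ)/def2-SVP moves the barrier, counted from the reactant at its lowest located minimum, by 0.7 kcal/mol: the two values count as about the same; both barriers are in electronic energy in the gas phase.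

The remaining single point arrives at a barrier of 35.8 kcal/mol at M06-2X/6-311+G(d,p)//B3LYP-D3(BJ)/def2-SVP in the gas phase, in electronic energy, above the reactant at its lowest located minimum. With it goes a -5.3 kcal/mol reaction energy at M06-2X/6-311+G(d,p)//B3LYP-D3(BJ)/def2-SVP in the gas phase, in electronic energy, between the reactant and the product, each at its lowest located minimum. Set against B3LYP-D3(BJ)/def2-SVP, M06-2X/6-311+G(d,p)//B3LYP-D3(BJ)/def2-SVP raises the barrier, counted from the reactant at its lowest located minimum, by 2.9 kcal/mol; both barriers are in electronic energy in the gas phase.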